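The drawn reaction is `c1(ccc(cc1)-c1c(SC[CH:6]=[CH2:8])oc2cc(O)ccc2c1=O)O.c1cc([C:9]#[N+:5][O-:3])ccc1F>>c1(O)ccc2c(c(-c3ccc(cc3)O)c(oc2c1)SC[C@@H:6]1[O:3][N:5]=[C:9](c2ccc(F)cc2)[CH2:8]1)=O`. On the left, the substrate carries a sulfur atom on its ring system, and that sulfur bears a methylene group joined to the terminal double bond C6=C8. The partner is a nitrile oxide, in which C9 is triply bonded to N5, N5 carries O3, and C9 bears the para-fluorophenyl group. On the right, C8-C9 and C6-O3 are new bonds. C8-C6 drops to a single bond, and C9-N5 is a double bond in the product. The product holds a new five-membered ring with a nitrogen atom next to an oxygen atom. This is a cycloaddition of a nitrile oxide to a terminal alkene.

The forecaster was shown the drawings, the changing bonds, the method and what was asked, but no number. The forecaster judged the alkene essentially unactivated. It reasoned that the sulfur would exert only a mild influence across the methylene group. It also reasoned that the fluorine would change the electronics only a little. The forecaster expected the approach of O3 to C6 to be slightly impeded by the one substituent on C6, while C8 should be open. The forecaster reasoned that the linear dipole must bend and that the strongly exothermic step should give a moderately early transition state. It expected the carbon-carbon bond to run ahead of the carbon-oxygen bond, so that C6-O3 would be noticeably the longer of the two. For the barrier, the forecaster reasoned from what simple nitrile oxides and terminal alkenes should need as separated partners. It argued that the large substrate and its phenolic hydroxyl groups could bind the dipole oxygen before reaction. The forecaster concluded that giving up part of this binding would raise the barrier.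

The origin of structures and energies is the neural network potential OrbMol v2. The potential imitates ωB97M-V with def2-TZVPD. Energies and geometries both carry a correction from a small network taught on related steps at the potential's target DFT level. Values are gas-phase electronic energy, measured from the partners' complex. The step comes with an energy of reaction of -44.1 kcal/mol, between the path's two minima. Its height is a barrier that comes to 18.2 kcal/mol, and the blind guess of 17.0 kcal/mol for the barrier was 1.2 kcal/mol too low. The start is one located arrangement of the partners, in one conformer, which need not be the lowest.

Charges and Wiberg bond orders were computed with GFN2-xTB. The new bonds appear with C8-C9 with a bond order of 0.28 at the transition state and C6-O3 with a bond order of 0.19. The same structure has C8-C6 with a bond order of 1.68, C9-N5 with a bond order of 2.04 and N5-O3 with a bond order of 1.37. As for the two molecules, the substrate has given up electron density at the saddle point, and the fluorophenyl nitrile oxide has taken up electron density at the transition state.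

The reference lengths of the new bonds are C8-C9 measuring 1.51 Å at the product end and C6-O3 measuring 1.44 Å at the path's product end. The optimised structure has C8-C9 measuring 2.14 Å at the transition state, and the forecast of 2.21 Å for C8-C9 was 0.07 Å too long. The oxygen side of the ring shows C6-O3 measuring 2.30 Å in the transition state, and the guess of 2.42 Å for C6-O3 lay 0.12 Å too long.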